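The groups around the reacting atoms can be read from the drawing: `[CH:7](=[CH2:9])CN(c1cc(OCc2ccc(C(F)(F)F)cc2)c(N/C(=N/[H])N)c[c:8]1)C(=O)c1cc(cc(c1)C(F)(F)F)C(F)(F)F>>c1cc(ccc1C(F)(F)F)COc1cc2N(C[C@H:7]([CH2:9])[c:8]2cc1N/C(=N/[H])N)C(=O)c1cc(cc(c1)C(F)(F)F)C(F)(F)F`. C8 is a ring carbon with an open valence. One of its ring neighbours bears the amide nitrogen, and the other bears hydrogen and stands next to the ring carbon that carries the guanidine group. The amide nitrogen holds a bis(trifluoromethyl)benzoyl group and the allyl group, whose methylene carbon is bonded to C7. C7 bears one hydrogen and is double-bonded to C9, the terminal methylene carbon.

As drawn, the step is a closure of a five-membered ring by an aryl radical at an allyl group. One bond forms, C7-C8. C9-C7 drops to a single bond, and in the product the open valence stands on C9, a methylene carbon attached to the new ring at C7. This discussion concerns the ring closure alone, and other fates of the aryl radical lie outside it.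

Two questions concern the geometry. How long is C7-C8 in the transition state, and how does C9-C7 there compare with the same bond on either side? The allyl double bond shows C9-C7 at 1.32 Å at the reactant end. The optimised transition state has C7-C8 at 2.33 Å at the saddle, with C9-C7 measuring 1.34 Å in the transition state. The new ring in the product has C7-C8 measuring 1.52 Å at the path's end, beside C9-C7 of length 1.48 Å at the path's end.

Two questions concern the energy: how high is the barrier, and where does the step end? For these, counting starts at the minimum on the reactant side, with gas-phase free energy (Grimme's treatment of low modes, 298 K, 1 atm). Energies and structures rest on OrbMol v2, which is a neural network potential. The ring closure faces a barrier that comes to 2.3 kcal/mol. The calculation assigns it a -35.0 kcal/mol reaction energy from the first minimum to the last. The path began from a single initial conformer. The potential imitates ωB97M-V in def2-TZVPD.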